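`[CH2:5]=[S+:9][O-:3].C/[CH:1]=[CH:6]\c1cccc([N+](=O)[O-])c1`

The ring in which the bonds change has five atoms, C5, S9, O3, C6 and C1, and they belong to the two partners of the reaction `[CH2:5]=[S+:9][O-:3].C/[CH:1]=[CH:6]\c1cccc([N+](=O)[O-])c1>>C[C@H:1]1[CH2:5][S:9][O:3][C@H:6]1c1cccc([N+](=O)[O-])c1`. The step drawn here, read from left to right, is a 1,3-dipolar cycloaddition of a sulfine (a thiocarbonyl oxide) to an alkene.

Take the sulfine, `[CH2:5]=[S+:9][O-:3]`. Its three heavy atoms run in a chain: C5 is a methylene end, double-bonded to S9, and S9 is single-bonded to O3. S9 carries the formal positive charge and O3 the formal negative one. In the alkene, `C/[CH:1]=[CH:6]\c1cccc([N+](=O)[O-])c1`, the double bond joins C1 and C6. C1 bears a methyl group and one hydrogen; C6 bears one hydrogen and a benzene ring with a nitro group. The methyl group and that ring are drawn cis across the double bond.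

In the product, `C[C@H:1]1[CH2:5][S:9][O:3][C@H:6]1c1cccc([N+](=O)[O-])c1`, C5 is bonded to C1 and O3 is bonded to C6. These are the two bonds that form, and they close a ring of C1, C5, S9, O3 and C6. S9 keeps its links to C5 and O3, so it stays in the ring, between them. C1 and C6, neighbours in the alkene, stay neighbours in the ring. C5-S9 drops to a single bond, and C1-C6 drops to a single bond as well. The formal charges on S9 and O3 are gone from the drawing of the product. The methyl group stays on C1, and the ring with the nitro group stays on C6.

Now the path. The level is B3LYP-D3(BJ)/def2-SVP in the gas phase and the energies are given in electronic energy, unless something else is named; a barrier is counted from the complex of the two partners. By bond order is meant the Wiberg bond order in the IAO basis. The path has a single stage. The two distances to watch are those of the new bonds, C5-C1 and O3-C6. 24% into the stretch of the path in which the bonds change, the electronic energy at B3LYP-D3(BJ)/def2-SVP in the gas phase stands at 15.1 kcal/mol above the complex of the two partners; C5-C1 is 2.27 Å long (bond order 0.27), O3-C6 is 2.52 Å long (0.13).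

Where on this stretch does the transition state lie? The transition state comes at 33% of the stretch of the path in which the bonds change, and judged by how far the bond changes have come, the transition state is early.

How high does it stand? In the calculation the climb comes out as a 16.2 kcal/mol barrier in electronic energy above the complex of the two partners at B3LYP-D3(BJ)/def2-SVP in the gas phase; beside it stands a 25.3 kcal/mol barrier in electronic energy above the complex of the two partners at ωB97M-V/def2-TZVP//B3LYP-D3(BJ)/def2-SVP in the gas phase.

Which of the two new bonds has come further at that point? C5-C1 is further along than O3-C6 at the transition state.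

And do C5-C1 and O3-C6 change together or one after the other? Along the path O3-C6 lags behind C5-C1. C5-C1 reaches half of its change at 36% of the stretch of the path in which the bonds change, and O3-C6 reaches half of its change at 65% of that stretch.

Back to C5-C1 and O3-C6. 97% into the stretch of the path in which the bonds change, the electronic energy at B3LYP-D3(BJ)/def2-SVP in the gas phase stands at 22.2 kcal/mol below the complex of the two partners; C5-C1 is 1.55 Å long (bond order 0.98), O3-C6 is 1.59 Å long (0.85). At 97% of that stretch the path is not yet at its end: the energy there lies 13.1 kcal/mol above the minimum at the product end of the path. The step has a reaction energy in electronic energy between the minima at the two ends of the path at B3LYP-D3(BJ)/def2-SVP in the gas phase that comes to -35.3 kcal/mol. A basis as small as def2-SVP describes oxidised sulfur poorly. B3LYP-D3(BJ)/def2-SVP puts this step's reaction energy too low: on the same geometries ωB97M-V/def2-TZVP gives -29.8 kcal/mol.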